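The cyanomethyl member: `CS[C:4](=[S:6])[O:8][CH2:9][CH2:3]CC#N>>CS[C:4]([SH:6])=[O:8].N#CC[CH:3]=[CH2:9]`

The oxazol-2-yl member: `CS[C:4](=[S:6])[O:8][CH2:9][CH2:3]c1ncco1>>CS[C:4]([SH:6])=[O:8].c1coc([CH:3]=[CH2:9])n1`

Read from left to right, both reactions drawn here are of one class: each is a Chugaev elimination.

The one difference between the two drawings is the group on C3. In the cyanomethyl member that group is a methylene carrying a cyano group; in the oxazol-2-yl member it is a five-membered ring holding one oxygen and one nitrogen, joined to C3 through the ring carbon between those two atoms. Each starting material is a methyl xanthate: C4 bears a methyl sulfide sulfur, a thione sulfur S6 and the oxygen O8, and O8 leads into a two-carbon chain, C9 and then C3. In both reactions H3 moves from C3 to S6: H3-S6 forms, H3-C3 breaks, and C9-O8 breaks. The reacting atoms C3, H3, S6, C4, O8 and C9 form a ring of six atoms at the transition state. C3-C9 rises to a double bond, O8-C4 rises to a double bond, and C4-S6 drops to a single bond. The changed group therefore stands directly on an atom that loses a bond. One product is common to both members: C4 with its methyl sulfide sulfur, O8 as a carbonyl oxygen, and S6 now carrying the former H3. The other is a terminal alkene, with C9 as its methylene end and the group still on C3.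

Gaps of 1.0 kcal/mol or less are left uncalled; electronic energy and the gas phase hold for every barrier here; both members' barriers are counted from the reactant at its lowest located minimum; both levels are asked on one set of geometries, optimised at B3LYP-D3(BJ)/def2-SVP.

At B3LYP-D3(BJ)/def2-SVP the calculation gives 41.0 kcal/mol for the cyanomethyl member and 39.5 kcal/mol for the oxazol-2-yl member; the oxazol-2-yl member's is the lower by 1.5 kcal/mol.

The cyanomethyl member's barrier stands at 38.7 kcal/mol and the oxazol-2-yl member's at 37.0 kcal/mol at B3LYP-D3(BJ)/def2-TZVP: the oxazol-2-yl member has the lower one, by 1.7 kcal/mol.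

With the change of level the cyanomethyl member's barrier moves by -2.3 kcal/mol and the oxazol-2-yl member's by -2.5 kcal/mol; the oxazol-2-yl member's barrier less the cyanomethyl member's makes a gap of -1.5 kcal/mol before the change and of -1.7 kcal/mol after, a move of 0.2 kcal/mol.

Taking the counted pairs of the class together, 75 pairs of 92 reactions, barriers move by 1.8 kcal/mol in the median, gaps by 0.6 kcal/mol, each taken without its sign; in eight of ten pairs the gap moves by 1.1 kcal/mol at most; where the gap is called at B3LYP-D3(BJ)/def2-SVP, in 56 pairs, the order holds at B3LYP-D3(BJ)/def2-TZVP in 43, turns in none and is too close to call in 13; this pair is one of those counted.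

With a further pair of the class in view, carry the gap over from B3LYP-D3(BJ)/def2-SVP to B3LYP-D3(BJ)/def2-TZVP unchanged and allow 1.1 kcal/mol, which covers eight cases of ten; a single barrier is another matter: its median move, 1.8 kcal/mol, is at least twice the gap's, 0.6 kcal/mol; what is counted is how the change of level carries through a pair, not the error of either level.

With 0.2 kcal/mol, the move of this pair's gap lies within the 1.1 kcal/mol that eight of ten keep; the order of the two holds, with the oxazol-2-yl member the lower at B3LYP-D3(BJ)/def2-SVP as at B3LYP-D3(BJ)/def2-TZVP.

How often such an estimate holds was counted on some computed cases of the class; for further cases it may hold less often.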